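`C[C@@H:8]1[CH2:7][C:1](c2c(F)c(F)c(F)c(F)c2F)=[N:4]1>>C/[CH:8]=[N:4]\[C:1](c1c(F)c(F)c(F)c(F)c1F)=[CH2:7]`

`CN(C)C(=O)[C:1]1=[N:4][C@H:8](C)[CH2:7]1>>CN(C)C(=O)[C:1](=[CH2:7])/[N:4]=[CH:8]\C`

One class holds both reactions shown: taken from left to right as drawn, either one is a four-electron ring opening of a 1-azetine.

The single change between the two structures is the group on C1: a pentafluorophenyl ring in the pentafluorophenyl member, a dimethylcarbamoyl group in the dimethylcarbamoyl member. Left-hand side, both members: a four-membered ring with one nitrogen in it. In ring order the atoms are C1, N4, C8 and C7, with a double bond between C1 and N4, a methyl group on C8, and C7 as a methylene. Right-hand side, both members: an open chain with C7 as a methylene end, then C1, then N4, then C8, which bears the methyl group at the other end.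

The bond changes are the same in both members. C7-C8 breaks, and the ring is gone. C7-C1 rises to a double bond. N4-C8 rises to a double bond. C1-N4 drops to a single bond.

Now the changed group. On both sides it sits directly on C1, an atom whose bonds change, so it stands next to C7 and N4. It is attached through a ring carbon in the pentafluorophenyl member and through the carbonyl carbon in the dimethylcarbamoyl member. The fluorines of the one and the oxygen and the nitrogen with its two methyl groups of the other stand further off.

Reaction energies are ranked with their signs, the more negative being the lower, and not ranked at 1.0 kcal/mol or less apart; the same structures, optimised at B3LYP-D3(BJ)/def2-SVP, are used for both kinds of energy, and the harmonic frequencies come from that level; the four reaction energies are computed at B3LYP-D3(BJ)/def2-SVP for the gas phase; for both members the reaction energy is taken between the reactant and the product, each at its lowest located minimum, right-hand side less left-hand side; the conditions behind a free energy are an ideal gas at 1 atm for each molecule, and 298.15 K. For the reaction energy in electronic energy the calculation returns -3.4 kcal/mol for the pentafluorophenyl member and -3.5 kcal/mol for the dimethylcarbamoyl member; neither is named as the lower, since 0.1 kcal/mol is too close to call. Taken in free energy, the reaction energy is -4.9 kcal/mol in the pentafluorophenyl member's case and -6.5 kcal/mol in the dimethylcarbamoyl member's; the two differ by 1.6 kcal/mol, with the dimethylcarbamoyl member the lower. Subtracting the pentafluorophenyl member's reaction energy from the dimethylcarbamoyl member's gives the energy of a formal exchange: the dimethylcarbamoyl member's reaction forwards, the pentafluorophenyl member's backwards. Between electronic energy and free energy the shifts in reaction energy are -1.5 kcal/mol for the pentafluorophenyl member, -3.0 kcal/mol for the dimethylcarbamoyl member; that takes the difference from -0.1 kcal/mol to -1.6 kcal/mol: a change of 1.5 kcal/mol. For 313 pairs from 264 reactions of the class, signs aside, the median is 1.5 kcal/mol for a reaction energy's shift and 0.4 kcal/mol for a difference's change, and 1.0 kcal/mol bounds the change in eight pairs out of ten; 232 pairs can be ranked in electronic energy, and in free energy the ranking is unchanged in 198, reversed in none and lost, as too close, in 34; this pair was itself counted. Looking ahead to the next pair of this class, carry the difference in electronic energy over unchanged; eight times out of ten the difference in free energy lies within 1.0 kcal/mol of that; the lower member stays the lower in 198 of 232 pairs that can be ranked; one reaction energy alone shifts by 1.5 kcal/mol in the median, at least double the 0.4 kcal/mol of a difference; the accuracy of the harmonic treatment is not what these counts test. The rule, applied to this pair, misses by 1.5 kcal/mol, outside the 1.0 kcal/mol allowed; in electronic energy no lower member can be named, while in free energy the dimethylcarbamoyl member lies lower.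

How often such an estimate holds was counted on some computed cases of the class; for further cases it may hold less often.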